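Put yourself where the forecaster stood. It could see two structures, the bonds that change, the level and the medium; it could see no number of the calculation. You get the same drawing: `C=C[C:2]#[N+:8][O-:9].COB(OC)[C:1]#[CH:3]>>C=C[c:2]1[n:8][o:9][cH:3][c:1]1B(OC)OC`.

The step drawn here, read from left to right, is a 1,3-dipolar cycloaddition of a nitrile oxide to an alkyne. Partner A is `C=C[C:2]#[N+:8][O-:9]`, which bears C2, N8 and O9, and partner B is `[CH:3]#[C:1]B(OC)OC`, which bears C1 and C3. On partner A, C2 carries the vinyl group and is bonded to N8, and N8 is bonded to O9, which bears the formal negative charge. On partner B, C1 carries the dimethoxyboryl group and C3 carries a hydrogen. Two bonds form, C2-C1 and O9-C3. The atoms C2, N8, O9, C3 and C1 end up in a five-membered ring.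

So what would you expect from these structures alone? The forecaster reasoned that the boryl group on C1 would act as an acceptor through the empty orbital on boron. It reasoned that the oxygen end of the dipole should pair most strongly with C3. The forecaster expected the two carbon centres to approach more tightly, and it thought that the oxygen bond would be intrinsically longer, which is mistaken as a general rule: a fully formed carbon-oxygen bond is shorter than a comparable carbon-carbon bond. It concluded that C2-C1 should be the shorter contact at the transition state and O9-C3 the longer one.

And the height of the barrier? The forecaster argued that alkynes should react somewhat less readily than alkenes, and that the vinyl group should add some cost, while the boryl group should offset part of it. What about the look of the transition state? The forecaster reasoned that the step should be exothermic and that its transition state should be reactant-like. It pictured long forming bonds and small distortion of either partner, and it concluded that the transition state would be early.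

Now to the calculation. The path runs in one stage. The saddle point carries a single imaginary frequency of 420i cm-1. Start with the carbon-carbon contact: the optimised structure has a C2-C1 distance of 2.26 Å at the transition state. The forecast of 2.20 Å for C2-C1 is 0.06 Å shorter than the calculated value and counts as a hit. Turn to the carbon-oxygen contact, and you find an O9-C3 distance of 2.22 Å. The forecast of 2.35 Å for O9-C3 is 0.13 Å longer than the calculated value and counts as a hit. Where do these contacts end up? The ring closes with a C2-C1 distance of 1.45 Å at the product end of the path and an O9-C3 distance of 1.34 Å. And what moves across the saddle? C2-C1 makes up 61% of the stretching of the two forming bonds in the imaginary mode, and O9-C3 makes up 39% of the stretching of the two forming bonds in the imaginary mode.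

How far have the bonds come? By bond order is meant the Wiberg bond order in the IAO basis, by charge the IAO charge, at B3LYP-D3(BJ)/def2-SVP. The saddle point shows a C2-C1 bond order of 0.25 at the transition state and an O9-C3 bond order of 0.24. The bonds inside the partners stand at an N8-O9 bond order of 1.41, a C2-N8 bond order of 2.08 and a C1-C3 bond order of 2.56. On average the two forming bonds stand at 21% of their change in bond order, and the calculation adds a synchronicity of 0.96 at the transition state. As for the look of this saddle point, the blind forecast that the transition state would be early holds: this is an early transition state.

That leaves the energies. Energies are given in electronic energy at ωB97M-V/def2-TZVP//B3LYP-D3(BJ)/def2-SVP in the gas phase and a barrier is counted from the complex of the two partners, unless something else is named. What does it cost to bend the partners into shape? The electronic distortion energy of partner A at B3LYP-D3(BJ)/def2-SVP in the gas phase, 18.6 kcal/mol, is larger than that of partner B, 5.2 kcal/mol. Against that cost stands an electronic interaction energy of -15.1 kcal/mol between the two distorted partners at the transition state at B3LYP-D3(BJ)/def2-SVP in the gas phase. The step as a whole comes with a reaction energy that comes to -73.6 kcal/mol between the minima at the two ends of the path, in electronic energy at ωB97M-V/def2-TZVP//B3LYP-D3(BJ)/def2-SVP in the gas phase. And how high is the pass? One figure is an 8.8 kcal/mol barrier above the separated molecules, in electronic energy at B3LYP-D3(BJ)/def2-SVP in the gas phase. The figure you came for is an 18.8 kcal/mol barrier above the complex of the two partners, in electronic energy at ωB97M-V/def2-TZVP//B3LYP-D3(BJ)/def2-SVP in the gas phase. The blind forecast of 13.0 kcal/mol for the barrier in electronic energy above the complex of the two partners at ωB97M-V/def2-TZVP//B3LYP-D3(BJ)/def2-SVP in the gas phase lies 5.8 kcal/mol under the calculated value.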